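`Cl[C:9]1=[CH:7][CH:4]=[CH:3]C1.O=C/[CH:6]=[CH:8]/C(F)(F)F`

Six atoms make up the ring in which the bonds change: C9, C7, C4 and C3 from the diene `Cl[C:9]1=[CH:7][CH:4]=[CH:3]C1`, C6 and C8 from the alkene `O=C/[CH:6]=[CH:8]/C(F)(F)F`. In the diene, C9 carries the chlorine and is double-bonded to C7, C4 is double-bonded to C3, and a methylene carbon links C3 back to C9, giving a five-membered ring. In the alkene, C6 carries the formyl group and C8 the trifluoromethyl group. The two ends of the diene, C9 and C3, have to meet the two ends of the alkene, C6 and C8. Whatever the pairing, C7-C4 gains double-bond character, C9-C7 drops to a single bond, C4-C3 drops to a single bond and C6-C8 drops to a single bond.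

The fork lies in the pairing. On the meta paths, C9-C8 forms and C3-C6 forms. On the ortho paths, C9-C6 forms and C3-C8 forms. Each pairing comes under an exo and an endo name, which gives four paths and four products. In all four transition states, the formyl carbonyl group is s-cis to the reacting C6-C8 double bond. The exo meta path leads to `O=C[C@H:6]1[C@H:8](C(F)(F)F)[C@:9]2(Cl)[CH:7]=[CH:4][C@H:3]1C2`, the endo ortho path to `O=C[C@H:6]1[C@H:8](C(F)(F)F)[C@H:3]2[CH:4]=[CH:7][C@:9]1(Cl)C2`, the exo ortho path to `O=C[C@@H:6]1[C@@H:8](C(F)(F)F)[C@H:3]2[CH:4]=[CH:7][C@:9]1(Cl)C2` and the endo meta path to `O=C[C@H:6]1[C@H:3]2[CH:4]=[CH:7][C@:9](Cl)(C2)[C@@H:8]1C(F)(F)F`. In the ortho products, C9 with its chlorine is bonded to C6, the carbon with the formyl group; in the meta products, C9 is bonded to C8, the carbon with the trifluoromethyl group.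

Open questions for later me: how long are the two new bonds at each transition state, and how far have they come? How high is each barrier? Do exo and endo differ within a pairing? Do the two pairings differ? And what do the reaction energies do?

One note on terms before the geometries: bond orders are Wiberg bond orders in the IAO basis, at B3LYP-D3(BJ)/def2-SVP.

Start with a meta pairing. The optimised structure has 2.16 Å for C9-C8 and 2.33 Å for C3-C6 at the transition state of the exo meta path. The two forming bonds have made 37% of their change in bond order on average.

Then an ortho pairing. The saddle point shows 2.51 Å for C9-C6 and 2.07 Å for C3-C8 at the transition state of the endo ortho path. The two forming bonds have made 35% of their change in bond order on average.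

The second ortho structure carries the exo name and has 2.51 Å for C9-C6 and 2.06 Å for C3-C8 at the transition state of the exo ortho path. The two forming bonds have made 35% of their change in bond order on average.

Back to the meta pairing, now under the endo name, where the atoms stand at 2.22 Å for C9-C8 and 2.32 Å for C3-C6 at the transition state of the endo meta path. The two forming bonds have made 36% of their change in bond order on average.

Now the heights of the four barriers. What follows is electronic energy at ωB97M-V/def2-TZVP on geometries from B3LYP-D3(BJ)/def2-SVP in the gas phase wherever nothing else is named, with each barrier counted from the separated molecules. Taking the paths in the same order, the calculation comes to an 11.0 kcal/mol barrier in electronic energy above the separated molecules at ωB97M-V/def2-TZVP//B3LYP-D3(BJ)/def2-SVP in the gas phase on the exo meta path. Next comes a 10.0 kcal/mol barrier in electronic energy above the separated molecules at ωB97M-V/def2-TZVP//B3LYP-D3(BJ)/def2-SVP in the gas phase on the endo ortho path. The third structure has a 9.7 kcal/mol barrier in electronic energy above the separated molecules at ωB97M-V/def2-TZVP//B3LYP-D3(BJ)/def2-SVP in the gas phase on the exo ortho path. The fourth has a 14.4 kcal/mol barrier in electronic energy above the separated molecules at ωB97M-V/def2-TZVP//B3LYP-D3(BJ)/def2-SVP in the gas phase on the endo meta path.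

Which pairs need a closer look? Start with the two ortho paths: the barrier in electronic energy above the separated molecules at ωB97M-V/def2-TZVP//B3LYP-D3(BJ)/def2-SVP in the gas phase of the exo ortho path and that of the endo ortho path lie 0.3 kcal/mol apart, which counts as about the same. The exo ortho path and the endo ortho path lie too close to name a winner. Within the exo name, across the two pairings, going from the exo meta path to the exo ortho path lowers the barrier in electronic energy above the separated molecules at ωB97M-V/def2-TZVP//B3LYP-D3(BJ)/def2-SVP in the gas phase by 1.3 kcal/mol, from 11.0 kcal/mol to 9.7 kcal/mol. The spread comes out as a range of 4.7 kcal/mol between the lowest and the highest value of the barrier in electronic energy above the separated molecules at ωB97M-V/def2-TZVP//B3LYP-D3(BJ)/def2-SVP in the gas phase in the series. The highest barrier in electronic energy above the separated molecules at ωB97M-V/def2-TZVP//B3LYP-D3(BJ)/def2-SVP in the gas phase in the series is 14.4 kcal/mol, on the endo meta path.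

What sets the transition states apart? Start with their position along the path: the transition state is early in all four paths. Then how evenly the two new bonds are made: in rising order of the synchronicity at the transition state: the endo ortho path, 0.65, and the exo ortho path, 0.68, about the same; the exo meta path, 0.86, and the endo meta path, 0.89, about the same. Which of the two new bonds has come further in the ortho structures? At the transition state of the endo ortho path, C9-C6 is less advanced than C3-C8, and at the transition state of the exo ortho path, C9-C6 is less advanced than C3-C8.

The two sides of the reaction come next. The calculation has a reaction energy on the exo meta path of -33.0 kcal/mol in electronic energy between the separate, relaxed molecules of the two sides at ωB97M-V/def2-TZVP//B3LYP-D3(BJ)/def2-SVP in the gas phase. Beside it stands a reaction energy on the endo ortho path of -34.6 kcal/mol in electronic energy between the separate, relaxed molecules of the two sides at ωB97M-V/def2-TZVP//B3LYP-D3(BJ)/def2-SVP in the gas phase. The two remaining structures come to a reaction energy on the exo ortho path of -34.1 kcal/mol in electronic energy between the separate, relaxed molecules of the two sides at ωB97M-V/def2-TZVP//B3LYP-D3(BJ)/def2-SVP in the gas phase and a reaction energy on the endo meta path of -32.0 kcal/mol in electronic energy between the separate, relaxed molecules of the two sides at ωB97M-V/def2-TZVP//B3LYP-D3(BJ)/def2-SVP in the gas phase.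

Does the reaction energy go along with the barrier here?

Among the four paths, in every pair that differs in both, the lower barrier in electronic energy above the separated molecules at ωB97M-V/def2-TZVP//B3LYP-D3(BJ)/def2-SVP in the gas phase goes with the lower reaction energy between the separate, relaxed molecules of the two sides; in one further pair the barrier differs though the reaction energy does not.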